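`CC(C)(C)O[C@H:7]1[CH:3]=[CH:6][CH2:5]1>>CC(C)(C)O/[CH:7]=[CH:3]/[CH:6]=[CH2:5]`

`Fc1c(F)c(F)c([C@@H:7]2[CH:3]=[CH:6][CH2:5]2)c(F)c1F>>Fc1c(F)c(F)c(/[CH:7]=[CH:3]/[CH:6]=[CH2:5])c(F)c1F`

The two reactions drawn here belong to one class: read from left to right, each is an electrocyclic ring opening of a cyclobutene.

The tert-butoxy member and the pentafluorophenyl member differ in one group, the substituent on C7. In the tert-butoxy member an oxygen atom links C7 to a carbon bearing three methyl groups; in the pentafluorophenyl member C7 is bonded directly to a benzene ring whose five other ring carbons each bear fluorine. Everything else in the two reactants is the same: a cyclobutene ring of four carbon atoms with one double bond. C3 and C6 are the doubly bonded ring carbons, C5 is the ring methylene, and C7, which carries the group and one hydrogen, is bonded to C3 and to C5. C7 is a stereocentre in each reactant. In both reactions C7-C5 breaks and the ring opens. C3-C6 drops to a single bond, and C7-C3 and C6-C5 each rise to a double bond. The varied group stands directly on a reacting atom: C7 is one end of the bond that breaks. Each product is an open chain of the same four carbons in the order C7, C3, C6, C5, a conjugated diene with C5 as its terminal methylene and the varied group still on C7. The C7-C3 double bond is drawn trans, with the group on C7 opposite C6, and C7 is no longer a stereocentre.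

One set of geometries, from B3LYP-D3(BJ)/def2-SVP, serves both kinds of energy, and the harmonic frequencies come from there too; the level and the medium stay the same throughout: B3LYP-D3(BJ)/def2-SVP, in the gas phase; the zero of both barriers is the reactant at its lowest located minimum; at 1.0 kcal/mol or less a gap counts as too close to call; the free energies are for 298.15 K, each molecule taken as an ideal gas at 1 atm.

In electronic energy the barrier is 23.4 kcal/mol for the tert-butoxy member and 28.2 kcal/mol for the pentafluorophenyl member; between the two lies a gap of 4.8 kcal/mol, the tert-butoxy member being the lower.

The tert-butoxy member's barrier stands at 21.6 kcal/mol and the pentafluorophenyl member's at 26.3 kcal/mol in free energy; the tert-butoxy member's is the lower by 4.7 kcal/mol.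

From electronic energy to free energy the tert-butoxy member's barrier moves by -1.8 kcal/mol and the pentafluorophenyl member's by -1.9 kcal/mol; with its sign, as the pentafluorophenyl member's barrier less the tert-butoxy member's, the gap reads +4.8 kcal/mol and then +4.7 kcal/mol: a move of 0.1 kcal/mol.

For the 177 pairs counted in this class, which 120 reactions make up, barriers move by 1.7 kcal/mol in the median, gaps by 0.4 kcal/mol, each taken without its sign; in eight of ten pairs the gap moves by 0.7 kcal/mol at most; of the 110 pairs whose gap is called in electronic energy, the order in free energy is the same in 100, the reverse in none and too close to call in 10; this pair is among those counted.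

If a further pair of this class is in question, what the gap is in electronic energy serves as the estimate in free energy, and eight of ten stay within 0.7 kcal/mol of that; a barrier by itself moves by 1.7 kcal/mol in the median, at least twice as far as a gap (0.4 kcal/mol); these numbers are on the change of the kind of energy alone, not on how true the harmonic treatment is.

The gap of this pair moves by 0.1 kcal/mol, which lies within the 0.7 kcal/mol that covers eight cases of ten; and the order stands: the lower barrier is the tert-butoxy member's in electronic energy and in free energy.

How often such an estimate holds was counted on some computed cases of the class; for further cases it may hold less often.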